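`[CH:3]#[N+:6][NH-:2].CO[C:4]#[C:8]C`

Study note on this cycloaddition, for later.

Five atoms make the ring at the saddle point, C3, N6, N2, C8 and C4, and the reaction as drawn is `[CH:3]#[N+:6][NH-:2].CO[C:4]#[C:8]C>>CO[c:4]1[cH:3][n:6][nH:2][c:8]1C`. Left side, the chain: C3 carries one hydrogen and is triple-bonded to N6, N6 bears the formal plus charge, and N2, singly bonded to N6, bears one hydrogen and the formal minus charge. That makes it a nitrile imine with hydrogen at both ends. The other reactant is an alkyne, C4 triple-bonded to C8, where C4 carries the methoxy group and C8 carries the methyl group. The two ends of the chain, C3 and N2, each have to find one alkyne carbon. The drawn product says which goes where: C3 ends up bonded to C4, and N2 ends up bonded to C8. Two bonds form, C3-C4 and N2-C8, and these close the ring. No bond breaks outright. C3-N6, drawn triple on the left, stands as a ring bond on the right, and C4-C8 does the same. N6-N2 stays in place as the link between the two nitrogens. The product is a pyrazole, a five-membered ring with two neighbouring nitrogens. Reading round it: C4 with the methoxy group, C3 with its hydrogen, N6 with no hydrogen, N2 with its hydrogen, C8 with the methyl group, and back to C4. Both formal charges of the chain are gone as drawn. Each hydrogen stays on the atom that brought it, so nothing migrates between the two sides of the arrow.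

Energies are electronic, at B3LYP-D3(BJ)/def2-SVP; the barrier is counted from the complex of the two partners; each number in a solvent rests on single points at the gas-phase geometries and is set against the gas phase; 0.5 kcal/mol or less counts as about the same. In the calculation this step has a barrier of 14.2 kcal/mol in the gas phase. Acetonitrile raises the barrier by 0.8 kcal/mol in the conductor-like model and leaves it unchanged to the tenth of a kcal/mol in SMD: the second counts as about the same as in the gas phase. Toluene raises the barrier by 0.4 kcal/mol in the conductor-like model and lowers it by 0.2 kcal/mol in SMD: both count as about the same as in the gas phase. In the conductor-like model the barrier comes out about the same in acetonitrile and in toluene: 0.4 kcal/mol apart. Charges are IAO charges. The labelled atoms as drawn are C3, N6, N2, C4 and C8: C3-C4 and N2-C8 form between them, and N6-N2, C3-N6 and C4-C8 are the bonds among them that change in bond order. Signs aside, the labelled atoms bear 0.19 e less charge at the transition state than at the reactant end of the path. Take 100 steps computed alike whose labelled atoms bear over 0.10 e less charge, signs aside, at the transition state: acetonitrile in the conductor-like model lowers the barrier in 31 of them, leaves it about the same in 37 and raises it in 32; this step is among the 32 with the higher barrier; in SMD acetonitrile leaves this step's barrier about the same.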